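Note to self on this step, groups at the reacting atoms, straight off the drawing: `C[CH:6]=[C:5]=O.Clc1ccccc1[CH:1]=[O:9]>>C[C@@H:6]1[C:5](=O)[O:9][C@H:1]1c1ccccc1Cl`. C6 carries a methyl group and one hydrogen. C5 has two double bonds, one to C6 and one to the ketene oxygen. C1 carries one hydrogen and an aromatic ring, with a chlorine on the ring carbon next to the one holding C1, and O9 is the aldehyde oxygen, double-bonded to C1. As drawn, from left to right, this step is a [2+2] cycloaddition of a ketene with a carbonyl compound to a beta-lactone.

So the two molecules are `C[CH:6]=[C:5]=O`, a small open-chain ketene with a methyl group on its end carbon, and `[O:9]=[CH:1]c1ccccc1Cl`, an aldehyde on a chlorinated benzene ring. Both are neutral, and the drawing has no formal charges anywhere. Four atoms take part: C6 and C5 from the ketene, C1 and O9 from the aldehyde. Two bonds form, and each one links the two molecules: C6-C1 joins carbon to carbon, and C5-O9 joins carbon to oxygen. C6-C5 drops to a single bond, and C1-O9 drops to a single bond. The double bond from C5 to the ketene oxygen stays as drawn, and the methyl group, the chlorine and the aromatic ring stay untouched too.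

What is new in `C[C@@H:6]1[C:5](=O)[O:9][C@H:1]1c1ccccc1Cl` is a ring of four atoms, C1, C6, C5 and O9, with C5 now a ring carbonyl carbon. C1 and C6 are both drawn as stereocentres, each with a defined configuration.

Both barriers are electronic energies in the gas phase, counted from the separated molecules, on geometries from B3LYP-D3(BJ)/def2-SVP. The barrier of this step: 19.5 kcal/mol at B3LYP/def2-SVP; 14.8 kcal/mol at B3LYP-D3(BJ)/def2-SVP; the move, -4.7 kcal/mol. Over 357 steps of the class, computed alike, that change has a median of -5.8 kcal/mol; its middle eight tenths run from -7.6 kcal/mol to -4.4 kcal/mol: this step lies inside that span. In eight of ten or more of these steps the class's median, added to the barrier at B3LYP/def2-SVP, gave the barrier at B3LYP-D3(BJ)/def2-SVP to within 1.8 kcal/mol: on a next step of the class computed alike allow for that much. On this step itself 19.5 kcal/mol with the median added gives 13.7 kcal/mol, 1.1 kcal/mol from the 14.8 kcal/mol at B3LYP-D3(BJ)/def2-SVP: within that allowance.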